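Student: Can you walk me through this step, starting from the structures?

Tutor: Gladly. Start with what the drawing shows, and keep the labels in view: `CC[C:7]#[N+:1][N-:2][C:5](c1ccccc1)=[O:8]>>CC[c:7]1[n:1][n:2][c:5](-c2ccccc2)[o:8]1`. On the left, C7 carries an ethyl group and stands in a triple bond to N1. N1 bears a formal plus charge and its neighbour N2 a formal minus charge. N2 is bonded to C5, and C5 carries a phenyl group and a double bond to O8. So the atoms C7, N1, N2, C5 and O8 form an open chain with C7 and O8 at its two ends, the ethyl group on one of them and the phenyl group next to the other. On the right, the formal charges are gone, and the drawing holds a five-membered ring of two carbons, two nitrogens and one oxygen, with the ethyl and phenyl groups still attached.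

As drawn, from left to right, this step is a ring closure of an N-acyl nitrile imine to a 1,3,4-oxadiazole.

One bond forms as drawn, C7-O8, and it closes the ring. C5-O8 drops to a single bond. N2-C5 gains double-bond character. C7-N1 is drawn triple on the left and as a ring bond on the right. N1 and N2 stay joined on both sides of the arrow.

Two conventions come in here. Bond orders are Wiberg bond orders in the IAO basis and charges are IAO charges. Barriers are counted from the minimum at the reactant end of the path; unless something else is named they are given in electronic energy, in the gas phase, at B3LYP-D3(BJ)/def2-SVP.

Now look at C7 and O8, the atoms of the new bond. At 2% of the stretch of the path in which the bonds change the electronic energy at B3LYP-D3(BJ)/def2-SVP in the gas phase is 5.4 kcal/mol above the minimum at the reactant end of the path, with C7-O8 at 2.56 Å (bond order 0.11).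

Where does the transition state lie? The transition state comes at 24% of the stretch of the path in which the bonds change.

How high is the barrier? The calculation finds a barrier in electronic energy above the minimum at the reactant end of the path at B3LYP-D3(BJ)/def2-SVP in the gas phase that comes to 6.2 kcal/mol. Right beside it stands a barrier in electronic energy above the minimum at the reactant end of the path at ωB97M-V/def2-TZVP//B3LYP-D3(BJ)/def2-SVP in the gas phase that comes to 4.6 kcal/mol.

How far has the bond change come at the transition state? Judged by how far the bond change has come at the transition state, 15% (under 40% early, over 60% late), the transition state is early; the per cent of the stretch says where it lies on the way, which is another measure. Along the path the bonds change in one stage.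

Return to C7-O8. At which point of the stretch is its change at the midpoint? C7-O8 reaches half of its change at 62% of the stretch of the path in which the bonds change.

Keep C7 and O8 in view once more. At 75% of the stretch of the path in which the bonds change the electronic energy at B3LYP-D3(BJ)/def2-SVP in the gas phase is 7.7 kcal/mol below the minimum at the reactant end of the path, with C7-O8 at 1.74 Å (bond order 0.73). The point at 75% of that stretch is not the path's end: its energy stands 24.4 kcal/mol above the minimum at the product end of the path. The calculation gives a -32.1 kcal/mol reaction energy in electronic energy between the minima at the two ends of the path at B3LYP-D3(BJ)/def2-SVP in the gas phase. B3LYP-D3(BJ)/def2-SVP puts this step's reaction energy too high: on the same geometries ωB97M-V/def2-TZVP gives -39.9 kcal/mol.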